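Which number is the barrier of this step, when one saddle point can be quoted with several?

Let us take it patiently and begin with the drawing: `c1c2c(ccc1Cl)c(ccn2)-n1cc([CH:11]=[O:1])nn1.C/[CH:4]=[CH:5]/[N:6]1CCC[C@H]1[C:7]([OH:10])=O>>c1n(-c2ccnc3cc(ccc32)Cl)nnc1[C@H:11]([C@H:4](/[CH:5]=[N+:6]1/CCC[C@H]1[C:7](=O)[O-:10])C)[OH:1]`. Look at the groups around the reacting atoms. C11 is the aldehyde carbon, double-bonded to O1, and it sits on the triazole ring, which carries a quinoline bearing a chlorine. On the other partner, C4 bears a methyl group and is double-bonded to C5. C5 is attached to N6, the nitrogen of a pyrrolidine ring. The ring carbon next to N6 holds the carboxylic acid, with C7, O10 and H10.

The drawing shows an addition of a proline enamine to an aldehyde.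

Comparing the two sides, C11-C4 forms, O1-H10 forms and H10-O10 breaks. C5-C4 turns into a single bond, N6-C5 turns into a double bond, and O1-C11 becomes single. In the product as drawn, N6 carries a positive formal charge and O10 a negative one.

What would one expect from these structures? The forecaster pictured C4 attacking C11 while the acid hands H10 to O1. It reasoned that the triazole ring would make C11 quite electrophilic. The forecaster assumed that attraction between the two partners would offset part of the climb. For the balance of the step, the forecaster reasoned that trading two pi bonds for a carbon-carbon sigma bond should release energy. It argued that separated charges in the gas phase would cost some of that gain, and that tight ion pairing should repay part of the cost.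

To put numbers on this, gas-phase electronic energy is meant, measured from the separate molecules, unless noted. Both geometries and energies come from OrbMol v2, a neural network potential.

For this step the calculation arrives at a barrier of 6.5 kcal/mol above the separate molecules, in electronic energy. The blind guess of 3.0 kcal/mol for the barrier in electronic energy above the separate molecules came out 3.5 kcal/mol too low. The barrier rests on a single initial conformer.

Now change the kind of energy, and here the low modes need a word. The treatment after Grimme gives each vibration an entropy between that of a harmonic oscillator and that of a free rotor, nearer the rotor the softer the vibration, while zero-point energy and enthalpy stay harmonic. With that treatment the same saddle point stands at a barrier of 22.8 kcal/mol above the separate molecules, in free energy (Grimme's treatment of low modes, 1 atm and 298 K). Free energy in place of electronic energy lifts the barrier from the isolated molecules by 16.3 kcal/mol.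

There remains the zero of the count. The partners can also be taken as they lie bound to each other, and the calculation then holds a barrier of 14.9 kcal/mol above the complex of both partners, in electronic energy. From the complex of the two partners the electronic barrier is 8.4 kcal/mol higher than from the separated molecules. Its counterpart is a barrier of 16.2 kcal/mol above the two partners' complex, in free energy.

So each of these numbers is the barrier, once you say what it is counted in and from where. Finally, where does the step lead?

This step has a reaction energy that comes to -14.1 kcal/mol between the separated, relaxed molecules of both sides, in electronic energy. As for the balance of the step, the blind guess of -13.0 kcal/mol for the reaction energy in electronic energy between the separate, relaxed molecules of the two sides ended up 1.1 kcal/mol too high. The step also shows a reaction energy that comes to -5.6 kcal/mol from the first minimum to the last (from the complex, not from the separate molecules), in electronic energy. The potential was fitted to ωB97M-V/def2-TZVPD. A fit to DFT on like steps lowered the energy of the saddle point by three tenths of a kcal/mol. Zero-point energy is not part of the electronic energies, while a hydrogen moves in this step.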